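`c1ccc([CH:7]=[N+:8]=[N-:4])cc1.COC[CH:9]=[CH2:1]`

Two bonds have to be made here: C7-C1 forms and N4-C9 forms. Nothing is cut outright. The partners are the diazo compound `c1ccc([CH:7]=[N+:8]=[N-:4])cc1` and the allyl ether `COC[CH:9]=[CH2:1]`. In the diazo compound C7 carries the phenyl ring and is doubly bonded to N8, which bears the formal positive charge; N4 is the terminal nitrogen with the formal negative charge. In the ether, C1 is the unsubstituted methylene end of the alkene and C9 is the carbon that holds the methoxymethyl group.

The product is `COC[C@@H:9]1[N:4]=[N:8][C@H:7](c2ccccc2)[CH2:1]1`. It is a ring of five atoms, C7, N8, N4, C9 and C1, with the phenyl group on C7 and the methoxymethyl group on C9. Reading the drawings, C7-N8 drops to a single bond and C1-C9 drops to a single bond. The nitrogen pair stays drawn as a double bond and is left aside.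

That leaves several open questions. How high is the climb? Where on the path does the top of it lie? How far have the two new bonds come at that top? Do the changes happen in one go, or with a pause between them?

Two conventions are needed to follow the path. For the energies, barriers are counted from the complex of the two partners; unless something else is named they are given in electronic energy, in the gas phase, at B3LYP-D3(BJ)/def2-SVP. For the bonding, charges are IAO charges and bond orders are Wiberg bond orders in the IAO basis.

Start at the reactant end and look at the two gaps that must close, carbon to carbon and nitrogen to carbon. In the calculation, 2% into the stretch of the path in which the bonds change, the electronic energy at B3LYP-D3(BJ)/def2-SVP in the gas phase stands at 8.2 kcal/mol above the complex of the two partners; C7-C1 is 2.66 Å long (bond order 0.06), N4-C9 is 2.63 Å long (0.05).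

Next, where is the summit? According to the computed path, the transition state lies at 40% of the stretch of the path in which the bonds change. By that measure, judged by how far the bond changes have come, the transition state is early. The reacting atoms there form a ring of five atoms. As for the two new bonds, at the transition state, C7-C1 and N4-C9 are about equally far along.

Now the height. The path's own summit corresponds to a barrier of 17.3 kcal/mol in electronic energy above the complex of the two partners at B3LYP-D3(BJ)/def2-SVP in the gas phase. Re-evaluating the energy on the same geometries yields a barrier of 20.3 kcal/mol in electronic energy above the complex of the two partners at ωB97M-V/def2-TZVP//B3LYP-D3(BJ)/def2-SVP in the gas phase.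

On the question of a pause, along the path the bonds change in one stage. The midpoints of the two new bonds can be placed as well: C7-C1 reaches half of its change at 49% of the stretch of the path in which the bonds change, and N4-C9 reaches half of its change at 54% of that stretch.

What remains is the product end, where the thing to look at is whether the two gaps have turned into ordinary ring bonds and where the energy stands. There, 97% into the stretch of the path in which the bonds change, the electronic energy at B3LYP-D3(BJ)/def2-SVP in the gas phase stands at 18.7 kcal/mol below the complex of the two partners; C7-C1 is 1.61 Å long (bond order 0.94), N4-C9 is 1.66 Å long (0.87).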